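Which bonds change in this step, and how high is its barrier?

Start with the groups at the reacting atoms, in the reaction as drawn: `CC(=O)[N-:1][N+:8](C)=[CH2:2].C1CC1[CH:3]=[CH2:6]>>CC(=O)[N:1]1[N:8](C)[CH2:2][C@@H:3](C2CC2)[CH2:6]1`. As drawn, from left to right, this step is a 1,3-dipolar cycloaddition of an azomethine imine to an alkene.

Take the azomethine imine atom by atom. Its three reacting atoms form a chain, N1, N8 and C2. N1 carries the formal negative charge and bears an acetyl group. N8 carries the formal positive charge and bears a methyl group; it is joined to N1 by a single bond and to C2 by a double bond. C2 is a methylene end, with two hydrogens and no other group on it.

The alkene has its double bond between C3 and C6. C3 bears one hydrogen and a cyclopropyl group, a three-membered ring joined to C3 through one of its carbons. C6 is a terminal methylene with two hydrogens.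

Now pair up the ends. The new C2-C3 bond forms between the methylene end of the azomethine imine and the alkene carbon that bears the cyclopropyl group. The new N1-C6 bond forms between the nitrogen that bears the acetyl group and the terminal alkene carbon. C2-N8 drops to a single bond, and C3-C6 drops to a single bond.

What is new in the product is a five-membered ring with two nitrogens side by side, and both of them are now neutral. C3 is a stereocentre, drawn with one configuration. The transition state of this step has the endo shape.

Electronic energies in the gas phase, barriers from the separated molecules; both levels on geometries from B3LYP-D3(BJ)/def2-SVP. Between M06-2X/def2-TZVP and ωB97M-V/def2-TZVP this step's barrier moves by -0.4 kcal/mol: from 14.0 kcal/mol to 13.6 kcal/mol. In its class, 95 steps computed alike, the same change comes to -0.2 kcal/mol in the median and to between -0.7 kcal/mol and +0.1 kcal/mol in eight of ten: this step lies inside that span. Between M06-2X/def2-TZVP and ωB97M-V/def2-TZVP the class's median move is small, -0.2 kcal/mol: on a next step of this class computed alike it is the allowance that counts: 0.5 kcal/mol around the barrier at M06-2X/def2-TZVP with the median added, as in eight of ten or more of these steps. On this step itself 14.0 kcal/mol with the median added gives 13.8 kcal/mol, 0.2 kcal/mol from the 13.6 kcal/mol at ωB97M-V/def2-TZVP: within that allowance; with nothing added the two barriers lie 0.4 kcal/mol apart; this step is one of the 95 steps counted.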